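`Br[C:8]#[N+:4][O-:9].FC(F)(F)[N:7]=[CH2:3]`

Bromine sits on C8 of the nitrile oxide `Br[C:8]#[N+:4][O-:9]`, where C8 is triply bonded to N4 and N4 carries O9, with a formal plus charge on N4 and a formal minus charge on O9. The imine `FC(F)(F)[N:7]=[CH2:3]` carries a trifluoromethyl group on N7, and its other end, C3, is a methylene carbon doubly bonded to N7. On the product side stands one molecule, `FC(F)(F)[N:7]1[C:8](Br)=[N:4][O:9][CH2:3]1`.

The step drawn here, read from left to right, is a 1,3-dipolar cycloaddition of a nitrile oxide to an imine.

The two reactant molecules are joined in this product by two new bonds. C8-N7 forms between the bromine-bearing carbon of the nitrile oxide and the imine nitrogen, and O9-C3 forms between the oxygen of the nitrile oxide and the methylene carbon. No pair of atoms bonded on the reactant side is parted on the product side. N7-C3 drops to a single bond, and C8-N4, a triple bond on the reactant side, is drawn as a double bond in the product. The new ring has five members, in the sequence N7, C8, N4, O9, C3: two carbons, two nitrogens and one oxygen. The product carries no formal charges. In it, N7 has three single bonds, to C8, to C3 and to the carbon of the trifluoromethyl group.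

Each reaction energy is taken between the separate, relaxed molecules of the two sides; the energies are electronic, in the gas phase; the geometries come from B3LYP-D3(BJ)/def2-SVP and stay the same at both levels. For this step the calculation gives a reaction energy of -42.3 kcal/mol at B3LYP-D3(BJ)/def2-SVP and of -37.9 kcal/mol at B3LYP-D3(BJ)/def2-TZVP: the reaction energy shifts by +4.4 kcal/mol. Among the 74 steps counted for this class, the same change of level shifts the reaction energy by +5.4 kcal/mol in the median, by +4.2 kcal/mol to +6.8 kcal/mol in eight of ten; among those counted, this step lies inside that span. For a further step in this class, the reaction energy at B3LYP-D3(BJ)/def2-TZVP is estimated as the one at B3LYP-D3(BJ)/def2-SVP plus 5.4 kcal/mol, give or take 1.4 kcal/mol, as far as that span reaches from the median; such a margin covers the move from one level to the other and says nothing of the error left at the second. On this step: -42.3 kcal/mol plus 5.4 kcal/mol gives -36.9 kcal/mol; at B3LYP-D3(BJ)/def2-TZVP the calculation gives -37.9 kcal/mol, 1.0 kcal/mol away, inside the margin. B3LYP-D3(BJ)/def2-TZVP puts this step's reaction energy too high: on the same geometries ωB97M-V/def2-TZVP gives -48.0 kcal/mol.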